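`O=[C:4]([N:8]=[N+:6]=[N-:3])[c:5]1cccc(C2CCC2)c1`

In the reactant, C4 carries the carbonyl oxygen and is bonded to two further atoms: the ring carbon C5 and the azide nitrogen N8. The azide chain runs from N8 through N6 to N3, with a formal positive charge on N6 and a formal negative charge on N3. A cyclobutyl group stands on the benzene ring, meta to C5, and it holds none of the reacting atoms. The step as drawn is `O=[C:4]([N:8]=[N+:6]=[N-:3])[c:5]1cccc(C2CCC2)c1>>[N:3]#[N:6].O=[C:4]=[N:8][c:5]1cccc(C2CCC2)c1`. Reading across the arrow, C5-N8 forms, while C5-C4 and N8-N6 break. N6 and N3 leave as dinitrogen, their bond rising from double to triple, and the C4-N8 bond rises to a double bond in the isocyanate.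

The step drawn here, read from left to right, is a Curtius rearrangement.

The forecaster pictured the aryl group sliding from C4 to N8 during the loss of dinitrogen. The forecaster reasoned that the conjugated azide would be a stable starting point, and that this stability should set the barrier. The forecaster judged the aryl ring a good migrating group. The meta cyclobutyl group should change almost nothing. On the energy of reaction, the forecaster reasoned that a triple bond and two cumulated double bonds should replace a weak nitrogen-nitrogen bond, mistaking N8-N6, which is drawn double, for a single bond. It concluded that the step should release energy.

Barriers are counted from the reactant at its lowest located minimum; unless something else is named they are given in electronic energy, in the gas phase, at ωB97M-V/def2-TZVP//B3LYP-D3(BJ)/def2-SVP. The calculation gives a barrier of 32.0 kcal/mol in electronic energy above the reactant at its lowest located minimum at ωB97M-V/def2-TZVP//B3LYP-D3(BJ)/def2-SVP in the gas phase. The blind forecast of 27.0 kcal/mol for the barrier in electronic energy above the reactant at its lowest located minimum at ωB97M-V/def2-TZVP//B3LYP-D3(BJ)/def2-SVP in the gas phase was 5.0 kcal/mol too low.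

The count can also start at the end of the path itself. That zero yields a barrier of 31.8 kcal/mol in electronic energy above the minimum at the reactant end of the path at ωB97M-V/def2-TZVP//B3LYP-D3(BJ)/def2-SVP in the gas phase.

The geometries can stay as they are while the energy method changes: the barrier in electronic energy above the reactant at its lowest located minimum in the gas phase, always with the saddle point and the minima on both sides as optimised at B3LYP-D3(BJ)/def2-SVP, comes to 41.1 kcal/mol at B3LYP-D3(BJ)/def2-SVP, 34.7 kcal/mol at M06-2X/6-311+G(d,p), 36.1 kcal/mol at M06-2X/def2-TZVP, 35.8 kcal/mol at ωB97X-D/6-311+G(d,p) and 32.0 kcal/mol at ωB97M-V/def2-TZVP. Read as shifts, set against B3LYP-D3(BJ)/def2-SVP, M06-2X/6-311+G(d,p)//B3LYP-D3(BJ)/def2-SVP lowers the barrier, counted from the reactant at its lowest located minimum, by 6.4 kcal/mol, both in electronic energy in the gas phase. Likewise, set against B3LYP-D3(BJ)/def2-SVP, M06-2X/def2-TZVP//B3LYP-D3(BJ)/def2-SVP lowers the barrier, counted from the reactant at its lowest located minimum, by 5.0 kcal/mol, both in electronic energy in the gas phase. In the same way, set against B3LYP-D3(BJ)/def2-SVP, ωB97X-D/6-311+G(d,p)//B3LYP-D3(BJ)/def2-SVP lowers the barrier, counted from the reactant at its lowest located minimum, by 5.3 kcal/mol, both in electronic energy in the gas phase.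

Four continuum media come last. Going from the gas phase to a conductor-like polarizable continuum model of acetonitrile at B3LYP-D3(BJ)/def2-SVP, in electronic energy, lowers the barrier, counted from the reactant at its lowest located minimum, by 2.6 kcal/mol, and going from the gas phase to the SMD (solvation model based on density) continuum model of acetonitrile at B3LYP-D3(BJ)/def2-SVP, in electronic energy, lowers the barrier, counted from the reactant at its lowest located minimum, by 2.0 kcal/mol. The other two media complete the set: going from the gas phase to a conductor-like polarizable continuum model of toluene at B3LYP-D3(BJ)/def2-SVP, in electronic energy, lowers the barrier, counted from the reactant at its lowest located minimum, by 1.4 kcal/mol, and going from the gas phase to the SMD (solvation model based on density) continuum model of toluene at B3LYP-D3(BJ)/def2-SVP, in electronic energy, moves the barrier, counted from the reactant at its lowest located minimum, by 0.8 kcal/mol, which counts as about the same.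

The path ends with a -54.2 kcal/mol reaction energy in electronic energy between the minima at the two ends of the path at ωB97M-V/def2-TZVP//B3LYP-D3(BJ)/def2-SVP in the gas phase. The geometries' own level gives a -46.2 kcal/mol reaction energy in electronic energy between the minima at the two ends of the path at B3LYP-D3(BJ)/def2-SVP in the gas phase. The separated products show a -52.8 kcal/mol reaction energy in electronic energy between the separate, relaxed molecules of the two sides at ωB97M-V/def2-TZVP//B3LYP-D3(BJ)/def2-SVP in the gas phase. The blind forecast of -30.0 kcal/mol for the reaction energy in electronic energy between the separate, relaxed molecules of the two sides at ωB97M-V/def2-TZVP//B3LYP-D3(BJ)/def2-SVP in the gas phase was 22.8 kcal/mol too high.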